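`Cl[C:3]1=[CH:4]C[CH:7]=[CH:6]1.C/[N:5]=[CH:2]/c1ccccc1Cl`

Two bonds have to form here, C7-C2 and C4-N5, and this is the step on our board: `Cl[C:3]1=[CH:4]C[CH:7]=[CH:6]1.C/[N:5]=[CH:2]/c1ccccc1Cl>>C[N:5]1[C@H:4]2C[C@H:7]([CH:6]=[C:3]2Cl)[C@H:2]1c1ccccc1Cl`. The step drawn here, read from left to right, is a hetero-Diels-Alder reaction of a diene with a heterodienophile.

No bond breaks outright in the drawing. C2-N5 drops to a single bond, C3-C4 drops to a single bond and C7-C6 drops to a single bond, while C6-C3 rises to a double bond. The five-membered ring of `Cl[C:3]1=[CH:4]C[CH:7]=[CH:6]1` carries the chlorine on C3, and the other molecule, `C/[N:5]=[CH:2]/c1ccccc1Cl`, brings C2 and N5. We end at `C[N:5]1[C@H:2](c2ccccc2Cl)[C@H:7]2[CH:6]=[C:3](Cl)[C@@H:4]1C2`, where N5 is bonded to both C2 and C4, and C2 is bonded to C7.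

How high is the saddle point between these two ends? And how far apart do the levels of theory stand on this one saddle point?

At the saddle point the reacting atoms form a ring of six atoms, exo in shape. That structure and the minima on both sides are optimised at B3LYP-D3(BJ)/def2-SVP in the gas phase, and every other level here is a single point on those structures. We fix the setting, unless another is named: electronic energy, B3LYP-D3(BJ)/def2-SVP, the gas phase, with a barrier measured from the separated molecules.

We write the shifts down first, one level at a time. In the first entry on our board, set against B3LYP-D3(BJ)/def2-SVP, M06-2X/6-31G(d)//B3LYP-D3(BJ)/def2-SVP raises the barrier, counted from the separated molecules, by 2.0 kcal/mol; both barriers are in electronic energy in the gas phase. In the second entry, with another basis set, set against B3LYP-D3(BJ)/def2-SVP, M06-2X/def2-TZVP//B3LYP-D3(BJ)/def2-SVP raises the barrier, counted from the separated molecules, by 5.7 kcal/mol; both barriers are in electronic energy in the gas phase. The third entry brings another functional, and set against B3LYP-D3(BJ)/def2-SVP, PBE0-D3(BJ)/def2-SVP//B3LYP-D3(BJ)/def2-SVP lowers the barrier, counted from the separated molecules, by 2.8 kcal/mol; both barriers are in electronic energy in the gas phase. For the fourth entry, set against B3LYP-D3(BJ)/def2-SVP, ωB97M-V/def2-TZVP//B3LYP-D3(BJ)/def2-SVP raises the barrier, counted from the separated molecules, by 5.8 kcal/mol; both barriers are in electronic energy in the gas phase. In the fifth, set against B3LYP-D3(BJ)/def2-SVP, ωB97X-D/6-311+G(d,p)//B3LYP-D3(BJ)/def2-SVP raises the barrier, counted from the separated molecules, by 6.3 kcal/mol; both barriers are in electronic energy in the gas phase.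

What are the barriers themselves? In the same order of levels, level after level on the same structures (the saddle point and the minima on both sides, from B3LYP-D3(BJ)/def2-SVP), the barrier in electronic energy above the separated molecules in the gas phase reads 15.3 kcal/mol at B3LYP-D3(BJ)/def2-SVP, 17.3 kcal/mol at M06-2X/6-31G(d), 21.0 kcal/mol at M06-2X/def2-TZVP, 12.5 kcal/mol at PBE0-D3(BJ)/def2-SVP, 21.1 kcal/mol at ωB97M-V/def2-TZVP and 21.6 kcal/mol at ωB97X-D/6-311+G(d,p).

Now the other end of the step, with the two separate molecules on one side and `CN1[C@H](c2ccccc2Cl)[C@H]2C=C(Cl)[C@@H]1C2` on the other. We start the new column with a reaction energy of -18.4 kcal/mol at B3LYP-D3(BJ)/def2-SVP in the gas phase, in electronic energy, between the separate, relaxed molecules of the two sides. Beneath it we write a reaction energy of -22.8 kcal/mol at M06-2X/6-31G(d)//B3LYP-D3(BJ)/def2-SVP in the gas phase, in electronic energy, between the separate, relaxed molecules of the two sides. Then comes a reaction energy of -17.3 kcal/mol at M06-2X/def2-TZVP//B3LYP-D3(BJ)/def2-SVP in the gas phase, in electronic energy, between the separate, relaxed molecules of the two sides. The next entry is a reaction energy of -27.9 kcal/mol at PBE0-D3(BJ)/def2-SVP//B3LYP-D3(BJ)/def2-SVP in the gas phase, in electronic energy, between the separate, relaxed molecules of the two sides. Below that stands a reaction energy of -20.1 kcal/mol at ωB97M-V/def2-TZVP//B3LYP-D3(BJ)/def2-SVP in the gas phase, in electronic energy, between the separate, relaxed molecules of the two sides. The column closes with a reaction energy of -20.6 kcal/mol at ωB97X-D/6-311+G(d,p)//B3LYP-D3(BJ)/def2-SVP in the gas phase, in electronic energy, between the separate, relaxed molecules of the two sides.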